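As drawn, the reaction is `CC(C)(C)[CH:5]=[C:3]=O.BrC=[C:2]=[O:8]>>CC(C)(C)[C@H:5]1[C:3](=O)[O:8]/[C:2]1=C/Br`. A tert-butyl group sits on C5, the terminal carbon of one ketene, and C5 is double-bonded to C3, which carries the carbonyl oxygen. On the other ketene a bromine sits on the terminal carbon, which is double-bonded to C2, and C2 carries O8. C5-C2 and C3-O8 are the new bonds. C5-C3 drops to a single bond. C2-O8 drops to a single bond. The product is drawn with a four-membered ring, which bears a carbonyl group and an exocyclic double bond to the carbon that holds the bromine.

The step drawn here, read from left to right, is a [2+2] cycloaddition of two ketenes to a 4-alkylidene beta-lactone (the diketene type).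

The forecaster reasoned that the orthogonal pi systems would let the carbon-carbon contact develop ahead of the carbon-oxygen closure, and it judged that this would keep the barrier in check. It expected the bromine to make C2 a better electrophile and to lower the barrier. The tert-butyl group was expected to help the nucleophilic end, but it should also add a cost in the transition state. The forecaster argued that turning two cumulated pi bonds into two sigma bonds and an ester-type carbonyl would release energy, but it reasoned that the small ring would give part of that back.

Barriers are counted from the separated molecules; unless something else is named they are given in electronic energy, in the gas phase, at ωB97M-V/def2-TZVP//B3LYP-D3(BJ)/def2-SVP. For the saddle point between these two sides, the calculation has an 18.8 kcal/mol barrier in electronic energy above the separated molecules at ωB97M-V/def2-TZVP//B3LYP-D3(BJ)/def2-SVP in the gas phase. On the height of the climb, the blind forecast of 27.0 kcal/mol for the barrier in electronic energy above the separated molecules at ωB97M-V/def2-TZVP//B3LYP-D3(BJ)/def2-SVP in the gas phase came out 8.2 kcal/mol too high. At the product end stands a reaction energy in electronic energy between the separate, relaxed molecules of the two sides at ωB97M-V/def2-TZVP//B3LYP-D3(BJ)/def2-SVP in the gas phase that comes to -34.9 kcal/mol. The blind forecast of -20.0 kcal/mol for the reaction energy in electronic energy between the separate, relaxed molecules of the two sides at ωB97M-V/def2-TZVP//B3LYP-D3(BJ)/def2-SVP in the gas phase came out 14.9 kcal/mol too high.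

The same saddle point can be quoted in other kinds of energy. The first of these is a 20.2 kcal/mol barrier in electronic energy with zero-point energy above the separated molecules at ωB97M-V/def2-TZVP//B3LYP-D3(BJ)/def2-SVP in the gas phase. The next kind along is a 19.6 kcal/mol barrier in enthalpy above the separated molecules at ωB97M-V/def2-TZVP//B3LYP-D3(BJ)/def2-SVP in the gas phase. Then comes a 33.4 kcal/mol barrier in free energy (harmonic, 1 atm) above the separated molecules at ωB97M-V/def2-TZVP//B3LYP-D3(BJ)/def2-SVP in the gas phase. The treatment of the low modes gives a 33.7 kcal/mol barrier in free energy (low modes after Grimme, 1 atm) above the separated molecules at ωB97M-V/def2-TZVP//B3LYP-D3(BJ)/def2-SVP in the gas phase.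

For dissolved molecules the standard state of a free energy is a fixed molar concentration of each species, where a gas is referred to a fixed pressure. On that state the harmonic treatment yields a 31.5 kcal/mol barrier in free energy (harmonic, 1 M) above the separated molecules at ωB97M-V/def2-TZVP//B3LYP-D3(BJ)/def2-SVP in the gas phase. The low-mode treatment yields a 31.8 kcal/mol barrier in free energy (low modes after Grimme, 1 M) above the separated molecules at ωB97M-V/def2-TZVP//B3LYP-D3(BJ)/def2-SVP in the gas phase.

Two partners offer a second starting point for the count. From there, the calculation has a 23.0 kcal/mol barrier in electronic energy above the complex of the two partners at ωB97M-V/def2-TZVP//B3LYP-D3(BJ)/def2-SVP in the gas phase. The free-energy counterpart is a 27.8 kcal/mol barrier in free energy (harmonic, 1 M) above the complex of the two partners at ωB97M-V/def2-TZVP//B3LYP-D3(BJ)/def2-SVP in the gas phase. Counted from the complex of the two partners the barrier in electronic energy at B3LYP-D3(BJ)/def2-SVP in the gas phase is 6.0 kcal/mol higher than counted from the separated molecules. The depth of the complex is no sharp number here: in a double-zeta basis close partners borrow each other's basis functions, and that lowers both the complex and the transition state by a few kcal/mol against the separated molecules.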